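`CC(=O)OC[CH2:7][S:5][S@:9](C(C)(C)C)=[O:4]>>CC(=O)OC[CH:7]=[S:5].CC(C)(C)[S:9][OH:4]`

`CC(C)(C)[S@:9](=[O:4])[S:5][CH2:7]c1cc(F)cc(F)c1>>CC(C)(C)[S:9][OH:4].Fc1cc(F)cc([CH:7]=[S:5])c1`

One class holds both reactions shown: taken from left to right as drawn, either one is a syn elimination of a thiosulfinate over five centres, giving a thiocarbonyl compound and a sulfenic acid.

The acetoxymethyl member and the 3,5-difluorophenyl member share one reacting chain of named atoms on the left-hand side: H7 is bonded to C7, C7 to S5, S5 to S9, and S9 to O4 by a double bond. S9 also carries a tert-butyl group, and it still carries that group on the right-hand side. Each left-hand side is a single molecule. Each right-hand side is two molecules: a thiocarbonyl compound made up of C7 and S5 with the changed group, and a sulfenic acid, the same one for both members, in which the tert-butyl group, S9, O4 and H7 stand in a row.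

Between the two sides, the changes are the same for both members. H7-O4 forms. H7-C7 breaks, and S5-S9 breaks. C7-S5 rises to a double bond, and S9-O4 drops to a single bond.

The one group that is changed sits directly on C7, an atom whose bonds change, on the left-hand side and on the right-hand side alike. In the acetoxymethyl member, C7 is bonded to a methylene carbon, and the acetoxy part stands on that carbon, one atom further off. In the 3,5-difluorophenyl member, C7 is bonded to a carbon of a phenyl ring, and the two fluorine atoms stand further off on that ring, at positions three and five.

Neither the kind of energy nor the medium changes: each number is an electronic reaction energy in the gas phase; a reaction energy is, for both members, the difference between the separate, relaxed molecules of the two sides, left-hand side subtracted from right-hand side; reactants and products keep the structures optimised at B3LYP-D3(BJ)/def2-SVP, at whichever level their energy is computed; lower means more negative or less positive, and a lower member is named only where the two differ by more than 1.0 kcal/mol.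

At M06-2X/def2-TZVP the acetoxymethyl member shows a reaction energy of 22.8 kcal/mol, the 3,5-difluorophenyl member one of 17.6 kcal/mol, so that the 3,5-difluorophenyl member lies 5.2 kcal/mol lower.

The reaction energies at ωB97M-V/def2-TZVP are 24.3 kcal/mol (the acetoxymethyl member) and 19.6 kcal/mol (the 3,5-difluorophenyl member); the difference comes to 4.7 kcal/mol, and the lower value belongs to the 3,5-difluorophenyl member.

The difference, the 3,5-difluorophenyl member's reaction energy less the acetoxymethyl member's, is what a formal exchange would cost or give: the 3,5-difluorophenyl member's reaction forwards together with the acetoxymethyl member's backwards.

Putting ωB97M-V/def2-TZVP in place of M06-2X/def2-TZVP shifts the acetoxymethyl member's reaction energy by +1.5 kcal/mol and the 3,5-difluorophenyl member's by +2.0 kcal/mol; with its sign, the difference is -5.2 kcal/mol before and -4.7 kcal/mol after the change, 0.5 kcal/mol apart.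

For this class the count runs over 82 pairs, which draw on 64 reactions: the median sizes are 1.5 kcal/mol for the shift of a reaction energy and 0.3 kcal/mol for the change of a difference; in eight pairs out of ten the change stays at 0.7 kcal/mol or less; of 60 pairs with a lower member at M06-2X/def2-TZVP, that member is still the lower at ωB97M-V/def2-TZVP in 54, the other one in none, and the call is too close in 6; this pair was itself counted for the class.

If a pair is a new one of this class, the difference at M06-2X/def2-TZVP is kept as the estimate at ωB97M-V/def2-TZVP, with 0.7 kcal/mol either way covering eight cases out of ten; the ranking is kept in 54 of 60 ranked pairs; a difference changes by 0.3 kcal/mol in the median, a reaction energy on its own shifts by 1.5 kcal/mol: at least twice as much; what is measured is the change of level, not the error of either level.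

Held against that rule, this pair's difference changes by 0.5 kcal/mol, within the rule's 0.7 kcal/mol; the ranking is the same both times: the 3,5-difluorophenyl member lies lower at M06-2X/def2-TZVP and at ωB97M-V/def2-TZVP.

How often such an estimate holds was counted on some computed cases of the class; for further cases it may hold less often.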